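`C/[C:7](c1c(F)c(F)c(F)c(F)c1F)=[S+:6]\[O-:2].C[C:5]#[C:3]Br`

Question: describe how the sulfine adds to the alkyne, going from the structures to the barrier and the position of the transition state.

Answer: start with the groups on the reacting atoms. In the sulfine, C7 carries a methyl group and a pentafluorophenyl ring and is doubly bonded to S6. S6 bears the formal positive charge and is singly bonded to O2, which bears the formal negative charge. In the alkyne, C3 carries the bromine atom, C5 carries a methyl group, and C3 and C5 are joined by the triple bond. The reaction as drawn is `C/[C:7](c1c(F)c(F)c(F)c(F)c1F)=[S+:6]\[O-:2].C[C:5]#[C:3]Br>>C[C@@:7]1(c2c(F)c(F)c(F)c(F)c2F)[S:6][O:2][C:3](Br)=[C:5]1C`.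

As drawn, from left to right, this step is a 1,3-dipolar cycloaddition of a sulfine (a thiocarbonyl oxide) to an alkyne.

Two bonds form: C7-C5 and O2-C3. C7-S6 drops to a single bond. C5-C3 is drawn triple on the left of the arrow and double on the right. The product as drawn contains a five-membered ring. Going round it from C7, the ring passes S6, O2, C3 and C5 and returns to C7. C3 keeps the bromine atom and C5 keeps its methyl group, while C7 carries both its methyl group and the pentafluorophenyl ring, and the drawing gives C7 a defined configuration. Neither S6 nor O2 bears a formal charge on the right of the arrow.

Two conventions apply to the numbers along the path. Energies are given in electronic energy at B3LYP-D3(BJ)/def2-SVP in the gas phase, unless something else is named, and a barrier is counted from the complex of the two partners. The bond orders are of Wiberg's kind, in the IAO basis.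

The atoms to watch are C5 and C7 for one new bond, and C3 and O2 for the other. 24% into the stretch of the path in which the bonds change, the electronic energy at B3LYP-D3(BJ)/def2-SVP in the gas phase stands at 22.4 kcal/mol above the complex of the two partners; C7-C5 is 2.48 Å long (bond order 0.16), O2-C3 is 2.25 Å long (0.17).

How high is the barrier? The calculation gives a 24.3 kcal/mol barrier in electronic energy above the complex of the two partners at B3LYP-D3(BJ)/def2-SVP in the gas phase. Beside it stands a 31.8 kcal/mol barrier in electronic energy above the complex of the two partners at ωB97M-V/def2-TZVP//B3LYP-D3(BJ)/def2-SVP in the gas phase.

Where does the transition state lie? The transition state comes at 37% of the stretch of the path in which the bonds change.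

How far have the two forming bonds changed at that point? The two forming bonds have made 29% of their change in bond order at the transition state, on average: by that measure (under 40% early, over 60% late) it is early; where it lies on the way, in per cent of the stretch, is another measure.

The path runs in one stage.

Now read C7-C5 and O2-C3 again, at a point beyond the transition state. 96% into the stretch of the path in which the bonds change, the electronic energy at B3LYP-D3(BJ)/def2-SVP in the gas phase stands at 27.6 kcal/mol below the complex of the two partners; C7-C5 is 1.70 Å long (bond order 0.89), O2-C3 is 1.40 Å long (1.02).

The point at 96% of that stretch is not the path's end: its energy stands 21.8 kcal/mol above the minimum at the product end of the path. The step has a reaction energy in electronic energy between the minima at the two ends of the path at B3LYP-D3(BJ)/def2-SVP in the gas phase that comes to -49.4 kcal/mol. The def2-SVP basis is too small for the bonds of oxidised sulfur. This step's reaction energy is better taken from ωB97M-V/def2-TZVP, which on the same geometries gives -43.5 kcal/mol.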